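The bonds that change in `C/[N:1]=[C:5](\c1cccc(Cl)c1)[O:8][c:2]1ccccc1>>C[N:1]([C:5](c1cccc(Cl)c1)=[O:8])[c:2]1ccccc1` are these: C2-N1 forms and C2-O8 breaks. As drawn, from left to right, this step is a Chapman rearrangement.

Left side first. The reactant is an imidate built around C5, which carries a double bond to N1, a single bond to O8 and a chlorophenyl ring. The chlorine on that ring stands meta to the ring carbon bonded to C5, and the ring has no other substituent. N1 bears a methyl group as its second partner. O8 links C5 to C2. C2 is one of the six ring carbons of an unsubstituted phenyl group; its two ring neighbours each bear a hydrogen, and O8 is its one partner outside the ring.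

The right side is an amide, an isomer of the reactant: no atom enters or leaves. Its nitrogen, N1, has three single bonds, to the methyl carbon, to C5 and to the phenyl carbon C2.

Reading across the arrow, C2 passes from O8 to N1, and the new bond joins nitrogen to the phenyl ring. O8 ends up bonded to C5 alone: O8-C5 rises to a double bond, the carbonyl of the amide. C5-N1 drops to a single bond.

Every barrier is taken from the reactant at its lowest located minimum; every structure stays as optimised in the gas phase; a solvent model changes the energy alone; barriers are told in electronic energy, at B3LYP-D3(BJ)/def2-SVP. This step's barrier stands at 39.8 kcal/mol in the gas phase and at 38.5 kcal/mol in a conductor-like polarizable continuum model of acetonitrile, a shift of -1.3 kcal/mol with the change of medium. In the class as counted, 151 steps, the median shift of the barrier is -2.1 kcal/mol; eight of ten lie between -3.5 kcal/mol and -1.1 kcal/mol; this step, itself counted, lies within that span. Should a further step of the class come up, the estimate of the barrier in the conductor-like model of acetonitrile is the value in the gas phase less 2.1 kcal/mol, plus or minus 1.4 kcal/mol, the farthest that the span runs from its median; the margin is as wide as the shift scatters in the class and says nothing of a model's accuracy; with 1.4 kcal/mol of margin on 2.1 kcal/mol, eight cases of ten share the sign of the shift, while its size runs from -3.5 kcal/mol to -1.1 kcal/mol. With this step's own numbers the rule reads 39.8 kcal/mol less 2.1 kcal/mol, or 37.7 kcal/mol, beside 38.5 kcal/mol computed in the conductor-like model of acetonitrile; the gap, 0.8 kcal/mol, lies inside the margin; without the 2.1 kcal/mol of the rule the gap is 1.3 kcal/mol.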